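`[CH2:7]=[CH:5][CH:2]=[CH2:9].C[N:1]=[O:6]>>C[N:1]1[CH2:7][CH:5]=[CH:2][CH2:9][O:6]1`

`CS(=O)(=O)/[CH:7]=[CH:5]/[CH:2]=[CH2:9].C[N:1]=[O:6]>>CS(=O)(=O)[C@H:7]1[CH:5]=[CH:2][CH2:9][O:6][N:1]1C`

Each of the two reactions drawn here, read from left to right, is a hetero-Diels-Alder reaction of a diene with a heterodienophile.

Same in both: the heterodienophile is nitrosomethane, with its methyl group on N1 and a double bond between N1 and O6, and the diene is a chain of four carbons, C7, C5, C2 and C9, with double bonds at C7-C5 and C2-C9. In the hydrogen member the diene is plain butadiene, and C7 carries two hydrogens. Bond changes, the same for both members: two bonds form, C7-N1 and C9-O6. Nothing breaks outright. C7-C5 and C2-C9 each drop to a single bond, C5-C2 rises to a double bond, and N1-O6 drops to a single bond. The one group that differs: in the methylsulfonyl member, a methylsulfonyl group, attached through its sulfur, replaces one of the two hydrogens on C7. It sits directly on a reacting atom, at the carbon end of the new bond C7-N1. C9 is a methylene end in both members. Each product is a ring of six atoms, running N1, C7, C5, C2, C9, O6, with a double bond at C5-C2 and the methyl group on N1. In the methylsulfonyl member's product, C7 is a stereocentre and bears the methylsulfonyl group, right next to N1.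

Every barrier below is an electronic energy in the gas phase; the energies at both levels rest on the geometries optimised at B3LYP-D3(BJ)/def2-SVP; at 1.0 kcal/mol or less a gap counts as too close to call; the two barriers have the same kind of zero: the separated molecules. At B3LYP-D3(BJ)/def2-SVP the barrier is 11.6 kcal/mol for the hydrogen member and 8.3 kcal/mol for the methylsulfonyl member; the gap is 3.3 kcal/mol, and the lower barrier is the methylsulfonyl member's. At B3LYP-D3(BJ)/def2-TZVP the calculation gives 15.6 kcal/mol for the hydrogen member and 14.5 kcal/mol for the methylsulfonyl member; the gap is 1.1 kcal/mol, and the lower barrier is the methylsulfonyl member's. The barriers move by +4.0 kcal/mol for the hydrogen member and by +6.2 kcal/mol for the methylsulfonyl member between B3LYP-D3(BJ)/def2-SVP and B3LYP-D3(BJ)/def2-TZVP; with its sign, as the methylsulfonyl member's barrier less the hydrogen member's, the gap reads -3.3 kcal/mol and then -1.1 kcal/mol: a move of 2.2 kcal/mol. Taking the counted pairs of the class together, 509 pairs of 516 reactions, the sizes of the moves have these medians: 3.8 kcal/mol for a barrier, 0.3 kcal/mol for a gap; for eight of ten gaps the move is 0.9 kcal/mol or less; the order that is called at B3LYP-D3(BJ)/def2-SVP, in 357 pairs, stands at B3LYP-D3(BJ)/def2-TZVP in 334, is turned round in 1 and is too close to call in 22; this pair is one of those counted. As for a further pair of this class, what the gap is at B3LYP-D3(BJ)/def2-SVP serves as the estimate at B3LYP-D3(BJ)/def2-TZVP, and eight of ten stay within 0.9 kcal/mol of that; a single barrier is another matter: its median move, 3.8 kcal/mol, is at least twice the gap's, 0.3 kcal/mol; these numbers leave aside how near either level comes to the truth. For this pair the gap's move is 2.2 kcal/mol: beyond the 0.9 kcal/mol that covers eight cases of ten; and the order stands: the lower barrier is the methylsulfonyl member's at B3LYP-D3(BJ)/def2-SVP and at B3LYP-D3(BJ)/def2-TZVP.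

How often such an estimate holds was counted on some computed cases of the class; for further cases it may hold less often.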